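I start with the groups. The diazo compound `CC[CH:7]=[N+:4]=[N-:8]` carries an ethyl group and one hydrogen on C7; C7 is joined to N4, and N4 to the terminal N8. The alkene `[CH2:5]=[C:2](C)C` has two methyl groups on C2 and a plain methylene end at C5. The product `CC[C@H:7]1[N:4]=[N:8][CH2:5][C:2]1(C)C` is a five-membered ring. I read the changes off the drawings. C7-C2 forms. N8-C5 forms. C7-N4 drops to a single bond, and C2-C5 drops to a single bond. C2 ends up with four carbon neighbours, right beside the ethyl-bearing C7.

How high should the climb be? The forecaster reasoned that an alkene with only alkyl groups would be a poor electronic partner for this dipole. It reasoned that building a quaternary carbon next to the ethyl-bearing carbon would cost something extra at the saddle point. It expected both new bonds to close in one act, and it thought that this would keep the cost within bounds. For the energy of the whole step, the forecaster argued that two pi bonds would be traded for two sigma bonds. It thought that the ring would cost next to nothing and that the diazo group would give up only a small stabilisation. The step should therefore release a good deal of energy.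

Now I need numbers, and a convention comes with them: the level is ωB97M-V/def2-TZVP//B3LYP-D3(BJ)/def2-SVP in the gas phase and the energies are given in electronic energy, unless something else is named; a barrier is counted from the separated molecules. For this saddle point I get an 18.3 kcal/mol barrier in electronic energy above the separated molecules at ωB97M-V/def2-TZVP//B3LYP-D3(BJ)/def2-SVP in the gas phase. The blind forecast of 21.0 kcal/mol for the barrier in electronic energy above the separated molecules at ωB97M-V/def2-TZVP//B3LYP-D3(BJ)/def2-SVP in the gas phase was 2.7 kcal/mol too high. The whole step comes out with a reaction energy of -39.0 kcal/mol in electronic energy between the separate, relaxed molecules of the two sides at ωB97M-V/def2-TZVP//B3LYP-D3(BJ)/def2-SVP in the gas phase. On that energy, the blind forecast of -37.0 kcal/mol for the reaction energy in electronic energy between the separate, relaxed molecules of the two sides at ωB97M-V/def2-TZVP//B3LYP-D3(BJ)/def2-SVP in the gas phase was 2.0 kcal/mol too high, which counts as a hit.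

From where else can I count? The same saddle point also stands as a 21.9 kcal/mol barrier in electronic energy above the complex of the two partners at ωB97M-V/def2-TZVP//B3LYP-D3(BJ)/def2-SVP in the gas phase. At the geometry's own level, counted from the complex of the two partners the barrier in electronic energy at B3LYP-D3(BJ)/def2-SVP in the gas phase is 4.9 kcal/mol higher than counted from the separated molecules. One caution: in a basis of this size each partner borrows the other's basis functions once the two are close, which lowers the complex and the transition state by a few kcal/mol against the separated molecules (basis-set superposition).

Next I keep the geometries and change the level. I find that with the saddle point and the minima on both sides kept as optimised at B3LYP-D3(BJ)/def2-SVP, the barrier in electronic energy above the separated molecules in the gas phase comes to 14.5 kcal/mol at B3LYP-D3(BJ)/def2-SVP, 21.3 kcal/mol at B3LYP/6-31G(d), 17.3 kcal/mol at B3LYP-D3(BJ)/def2-TZVP, 14.1 kcal/mol at PBE0-D3(BJ)/def2-SVP and 18.3 kcal/mol at ωB97M-V/def2-TZVP. I take the shifts one by one. To begin, going from B3LYP-D3(BJ)/def2-SVP to B3LYP/6-31G(d)//B3LYP-D3(BJ)/def2-SVP, in electronic energy in the gas phase, raises the barrier, counted from the separated molecules, by 6.8 kcal/mol. With the other basis, going from B3LYP-D3(BJ)/def2-SVP to B3LYP-D3(BJ)/def2-TZVP//B3LYP-D3(BJ)/def2-SVP, in electronic energy in the gas phase, raises the barrier, counted from the separated molecules, by 2.8 kcal/mol. With the other functional, going from B3LYP-D3(BJ)/def2-SVP to PBE0-D3(BJ)/def2-SVP//B3LYP-D3(BJ)/def2-SVP, in electronic energy in the gas phase, moves the barrier, counted from the separated molecules, by 0.4 kcal/mol, which counts as about the same.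

The media come at the end. For acetonitrile, going from the gas phase to the SMD (solvation model based on density) continuum model of acetonitrile at B3LYP-D3(BJ)/def2-SVP, in electronic energy, moves the barrier, counted from the separated molecules, by 0.4 kcal/mol, which counts as about the same. For toluene, going from the gas phase to the SMD (solvation model based on density) continuum model of toluene at B3LYP-D3(BJ)/def2-SVP, in electronic energy, moves the barrier, counted from the separated molecules, by 0.5 kcal/mol, which counts as about the same.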